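Which bonds have to be made and broken in `CO[C:4](=[O:5])[N-:3][N+:6]#[C:9]c1ccccc1Cl>>CO[c:4]1[o:5][c:9](-c2ccccc2Cl)[n:6][n:3]1`? C9-O5 has to form, and the drawing shows no bond that has to break outright. C4-O5 drops to a single bond, and N3-C4 rises to a double bond. C9-N6, drawn triple on the left, becomes a ring bond on the right. N3 bears the negative formal charge and N6 the positive one, and both charges are gone in the product. The methoxy group stays on C4 and the chlorophenyl group stays on C9. The ring of `COc1nnc(-c2ccccc2Cl)o1` has five atoms as drawn. The step drawn here, read from left to right, is a ring closure of an N-acyl nitrile imine to a 1,3,4-oxadiazole. The ring closes through the carbonyl oxygen of the alkoxycarbonyl group on nitrogen, not through that group's alkoxy oxygen.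

So much can be read from the drawing, and the drawing carries no energy. What has to be known now? How high is the saddle point between these two structures, and what exactly is meant by its height: which kind of energy, counted from which zero, at which level, in which medium? A sceptic accepts no number until those four questions have answers. The convention therefore comes ahead of the number. Read every energy as electronic energy at ωB97M-V/def2-TZVP on geometries from B3LYP-D3(BJ)/def2-SVP in the gas phase unless the sentence names something else, and every barrier as measured from the reactant at its lowest located minimum. Under that convention the step has a barrier of 6.9 kcal/mol at ωB97M-V/def2-TZVP//B3LYP-D3(BJ)/def2-SVP in the gas phase, in electronic energy, above the reactant at its lowest located minimum.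

Does that figure belong to the saddle point alone, or also to the method that priced it? The test is to hold the structures fixed and change the level. Keeping the structures of the saddle point and of the minima on both sides as B3LYP-D3(BJ)/def2-SVP gave them, the barrier in electronic energy above the reactant at its lowest located minimum in the gas phase is 9.9 kcal/mol at B3LYP-D3(BJ)/def2-SVP, 9.2 kcal/mol at B3LYP/6-31G(d), 10.2 kcal/mol at PBE0-D3(BJ)/def2-SVP, 9.1 kcal/mol at ωB97X-D/6-311+G(d,p) and 6.9 kcal/mol at ωB97M-V/def2-TZVP. How far does each stand from the level that supplied the geometries? Three of the levels can be held against it, one at a time. Set against B3LYP-D3(BJ)/def2-SVP, B3LYP/6-31G(d)//B3LYP-D3(BJ)/def2-SVP moves the barrier, counted from the reactant at its lowest located minimum, by 0.7 kcal/mol, which counts as about the same, both in electronic energy in the gas phase. Next, set against B3LYP-D3(BJ)/def2-SVP, PBE0-D3(BJ)/def2-SVP//B3LYP-D3(BJ)/def2-SVP moves the barrier, counted from the reactant at its lowest located minimum, by 0.3 kcal/mol, which counts as about the same, both in electronic energy in the gas phase. Likewise, set against B3LYP-D3(BJ)/def2-SVP, ωB97X-D/6-311+G(d,p)//B3LYP-D3(BJ)/def2-SVP moves the barrier, counted from the reactant at its lowest located minimum, by 0.8 kcal/mol, which counts as about the same, both in electronic energy in the gas phase.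

The medium is the last thing to test: what does a surrounding continuum do to the barrier? Two solvents are on hand, each in two models. The barrier, counted from the reactant at its lowest located minimum, rises by 3.1 kcal/mol on the way from the gas phase into a conductor-like polarizable continuum model of acetonitrile, at B3LYP-D3(BJ)/def2-SVP, in electronic energy. With the other model of that solvent, the barrier, counted from the reactant at its lowest located minimum, rises by 3.1 kcal/mol on the way from the gas phase into the SMD (solvation model based on density) continuum model of acetonitrile, at B3LYP-D3(BJ)/def2-SVP, in electronic energy. In the second solvent, the barrier, counted from the reactant at its lowest located minimum, rises by 1.6 kcal/mol on the way from the gas phase into a conductor-like polarizable continuum model of toluene, at B3LYP-D3(BJ)/def2-SVP, in electronic energy. With its other model, the barrier, counted from the reactant at its lowest located minimum, rises by 1.8 kcal/mol on the way from the gas phase into the SMD (solvation model based on density) continuum model of toluene, at B3LYP-D3(BJ)/def2-SVP, in electronic energy.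

One question remains: where does the step lead? The path ends with a reaction energy of -20.3 kcal/mol at B3LYP-D3(BJ)/def2-SVP in the gas phase, in electronic energy, between the minima at the two ends of the path. The calculation also reports a reaction energy of -29.5 kcal/mol at ωB97M-V/def2-TZVP//B3LYP-D3(BJ)/def2-SVP in the gas phase, in electronic energy, between the minima at the two ends of the path.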